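Study notes on `CCCC1COC1`. Reading it off: a four-membered ring of three carbons and one oxygen, with a propyl group on the ring carbon opposite the oxygen. The two ring carbons next to the oxygen are methylene groups, each bonded to the oxygen and to the propyl-bearing carbon, and they carry nothing but hydrogens.

Channel 1 as drawn: `CCCC1C[O:6][CH2:4]1>>CCC[C@H]1C[O+:6]=[C-:4]1.[H][H]`. The labels pick out C4, a methylene carbon, and its ring neighbour O6; the hydrogens on C4 are called H4a and H4b here. C4-H4b and C4-H4a break, and H4b-H4a forms. C4-O6 rises to a double bond. The ring stays four-membered, and the drawn product has a formal negative charge on C4 and a formal positive charge on O6. The product side holds that ring and dihydrogen in one structure.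

Channel 2 as drawn: `CCC[CH:5]1[CH2:4][O:6][CH2:3]1>>CCC[CH:5]=[CH2:3].[O:6]=[CH2:4]`. The labels of this channel are its own: C5 is the propyl-bearing carbon, C4 and C3 are the methylene carbons, O6 is the oxygen. C5-C4 and O6-C3 break, and the ring opens. C5-C3 rises to a double bond, and C4-O6 rises to a double bond. The product side holds a five-carbon chain with a terminal double bond and a one-carbon fragment with a carbon-oxygen double bond, in one structure.

The fork, then: channel 1 strips two hydrogens from one carbon and keeps the ring; channel 2 cuts the ring across and leaves every hydrogen on its carbon.

The forecaster reasoned that channel 2 would give two closed-shell products. It thought that two new double bonds would grow while the two old single bonds lengthened. It argued that the oxygen lone pairs would assist the new carbonyl. For channel 1 the forecaster pictured a tight three-centre saddle point. It reasoned that two strong carbon-hydrogen bonds would break while only one hydrogen-hydrogen bond would form, and it mistook that bond for a weak one, though it is in fact stronger than either of those carbon-hydrogen bonds. It expected that the product would be a divalent carbon with only the neighbouring oxygen lone pair to stabilise it. It thought that the intact ring would contribute nothing helpful. The forecaster expected that channel 2 would have the lower barrier, and it guessed a figure for the gap.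

Barriers are counted from the reactant as the data set optimised it; unless something else is named they are given in electronic energy, in the gas phase, at ωB97X-D3/def2-TZVP. The energies at ωB97X-D3/def2-TZVP are those of the data set of Grambow, Pattanaik and Green; the set checked for each saddle point that the motion of the imaginary mode fits the bonds that change and reports no path followed down from any of them; bond orders, charges and any energy named at B3LYP-D3(BJ)/def2-SVP are ours, on the data set's geometries.

The blind forecast that channel 2 would have the lower barrier holds: the barrier in electronic energy at ωB97X-D3/def2-TZVP in the gas phase (above the reactant as the data set optimised it) on channel 1, 91.1 kcal/mol, is higher than that on channel 2, 71.0 kcal/mol. On the size of the gap, the blind forecast of 27.0 kcal/mol for the gap by which channel 2 would lie below the other, both barriers taken in electronic energy at ωB97X-D3/def2-TZVP in the gas phase (above the reactant as the data set optimised it), came out 6.9 kcal/mol too large.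

In the calculation, channel 2 has the lower barrier of the two channels told here, and the barrier in electronic energy at ωB97X-D3/def2-TZVP in the gas phase (above the reactant as the data set optimised it) of channel 2 lies 20.1 kcal/mol below that of channel 1. Across the two sides of each channel, the reaction energy in electronic energy at ωB97X-D3/def2-TZVP in the gas phase (between the two sides as the data set optimised them) on channel 2, 9.5 kcal/mol, is lower than that on channel 1, 74.2 kcal/mol.

Now the saddle points, each of them a single picture. Bond orders are Wiberg bond orders in the IAO basis and charges are IAO charges, at B3LYP-D3(BJ)/def2-SVP on the data set's geometries.

At the transition state of channel 1, C4, H4a and H4b form a ring of three atoms, and C4-O6 lies outside it. There, the three forming and breaking bonds have made 43% of their change in bond order on average at the transition state of channel 1. On the two bonds at H4b, C4-H4b and H4b-H4a are about equally far along at the transition state of channel 1. The transition state of channel 1 is central. The small ring holds C4 with a charge of -0.04 e at the transition state of channel 1, H4b with a charge of 0.16 e and H4a with a charge of -0.07 e.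

At the transition state of channel 2 the reacting atoms form a ring of four atoms: C5, C4, O6 and C3. In that ring, the two breaking bonds have made 64% of their change in bond order on average at the transition state of channel 2. The transition state of channel 2 is late. One pair in the ring is C5 with a charge of -0.21 e at the transition state of channel 2 and C3 with a charge of 0.00 e. The other pair is O6 with a charge of -0.62 e and C4 with a charge of 0.13 e.

Set side by side, the synchronicity at the transition state of channel 1, 0.93, is larger than that at the transition state of channel 2, 0.85.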